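Student: How close can somebody get to the transition state of this hydrogen shift with nothing but the drawn structures?

Let us begin with what the forecaster could see, and what was hidden. On view were the two drawn structures, the reactant `Nc1n[nH][n:3][cH:5]1` and the product `NC1=[C+:5][NH:3]N[N-]1`, the list of bonds that change, and the method and medium that the answer would refer to. Hidden were all energies, all distances and all bond orders. The whole step, written out, is `Nc1n[nH][n:3][cH:5]1>>NC1=[C+:5][NH:3]N[N-]1`.

Read the drawing yourself for a moment. The reactant is a five-membered ring with three nitrogen atoms and two carbon atoms. One carbon carries an amino group. The other carbon is C5, and it carries the hydrogen H5. Next to C5 in the ring stands the nitrogen N3, which carries no hydrogen in the reactant. In the step C5-H5 breaks and N3-H5 forms. C5 and N3 are bonded to each other already, so the reacting atoms C5, N3 and H5 make a ring of three atoms at the transition state. The product is drawn with a positive formal charge on C5 and a negative formal charge on a ring nitrogen.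

Now the forecast. The forecaster reasoned that the product gives up the special stability of the reactant ring and would therefore be costly to reach. It reasoned that a hydrogen held between two atoms that are already bonded to each other could be placed along neither bond axis. To the forecaster, that awkward bridging position should add an intrinsic penalty to the cost of the product. The forecaster thought that the amino group on the neighbouring carbon would push electron density toward C5 and should ease the cost somewhat. It reasoned that the lone pair on N3 should be a reasonably basic place for the hydrogen to land, but that neither effect could remove the penalty. From these points it guessed a barrier. On the geometry, the forecaster argued that a step so costly in energy should have a transition state that looks like the product. It expected the bond from C5 to the hydrogen to be stretched beyond its normal length, and it expected the bond from N3 to the hydrogen to stand somewhat above its final value. The forecaster judged that the hydrogen would sit roughly midway in space but would be past the midpoint in progress.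

Then the calculation. Start with the geometry of the hydrogen. The path begins with C5-H5 at 1.09 Å at the reactant end of the path. At the saddle point the calculation gives 1.18 Å for N3-H5 and 1.39 Å for C5-H5 at the transition state. The path closes with N3-H5 at 1.02 Å at the product end of the path. The saddle point has a single imaginary frequency of 1480i cm-1, and within that motion C5-H5 makes up 60% of the stretching of the two forming and breaking bonds in the imaginary mode.

Distances say where the hydrogen is; bond orders say how much bonding it has on each side. A word on definitions: bond orders are Wiberg bond orders in the IAO basis and charges are IAO charges, at B3LYP-D3(BJ)/def2-SVP. The calculation gives an N3-H5 bond order of 0.51 at the transition state and a C5-H5 bond order of 0.36. As a measure of progress, on average the two forming and breaking bonds stand at 60% of their change in bond order. On the two bonds against each other, at the transition state, C5-H5 and N3-H5 are about equally far along, and along the path the bonds change in one stage. The charges tell how the hydrogen travels. The calculation gives 0.15 e on H5 at the reactant end of the path and 0.30 e on H5 at the transition state.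

Now we need energies, and here is the convention for them: the level is ωB97M-V/def2-TZVP//B3LYP-D3(BJ)/def2-SVP in the gas phase and the energies are given in electronic energy, unless something else is named; a barrier is counted from the minimum at the reactant end of the path. For the climb to the saddle point the calculation gives an 81.4 kcal/mol barrier in electronic energy above the minimum at the reactant end of the path at ωB97M-V/def2-TZVP//B3LYP-D3(BJ)/def2-SVP in the gas phase. For the step as a whole it gives a reaction energy of 47.3 kcal/mol in electronic energy between the minima at the two ends of the path at ωB97M-V/def2-TZVP//B3LYP-D3(BJ)/def2-SVP in the gas phase.

That leaves the comparison, guess by guess. On the height of the climb: the blind forecast of 68.0 kcal/mol for the barrier in electronic energy above the minimum at the reactant end of the path at ωB97M-V/def2-TZVP//B3LYP-D3(BJ)/def2-SVP in the gas phase came out 13.4 kcal/mol too low. On the forming bond: the blind forecast of 1.33 Å for N3-H5 at the transition state came out 0.15 Å too long, which counts as a hit. On the breaking bond: the forecast of 1.28 Å for C5-H5 came out 0.11 Å too short, which counts as a hit. On the position of the saddle point along the path: the blind forecast that the transition state would be late holds: the saddle point is late.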